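The cyanomethyl member: `c1ccc([C:4]#[N+:7][CH2-:1])cc1.N#CC[CH:8]=[CH2:6]>>N#CC[C@@H:8]1[C:4](c2ccccc2)=[N:7][CH2:1][CH2:6]1`

The methoxy member: `c1ccc([C:4]#[N+:7][CH2-:1])cc1.CO[CH:8]=[CH2:6]>>CO[C@H:8]1[C:4](c2ccccc2)=[N:7][CH2:1][CH2:6]1`

The two reactions shown share their class: either one, taken from left to right as drawn, is a 1,3-dipolar cycloaddition of a nitrile ylide to an alkene.

The single change between the two structures lies on C8 of the alkene: the cyanomethyl member carries a cyanomethyl group there, the methoxy member a methoxy group. On the left-hand side of each reaction stand two molecules. One is the nitrile ylide, identical in both members: a phenyl group on C4, C4 triply bonded to N7, and N7 joined to the methylene carbon C1, with a formal positive charge on N7 and a formal negative charge on C1. The other is the alkene, with the double bond C8-C6 and C6 as its terminal methylene carbon. On the right-hand side stands one molecule, with a five-membered ring of C4, N7, C1, C6 and C8. The new bonds are C4-C8 and C1-C6. C8-C6 drops to a single bond, the carbon-nitrogen triple bond of the ylide is a double bond on the right, and the formal charges are gone. The changed group sits on C8, an atom whose bonds change, on both sides of each reaction: in the methoxy member its oxygen is bonded directly to C8, and in the cyanomethyl member its methylene carbon is bonded to C8, with the cyano group on that methylene carbon.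

Both reaction energies are defined alike: the difference between the separate, relaxed molecules of the two sides, with the left-hand side subtracted; the structures of reactants and products were optimised once, at B3LYP-D3(BJ)/def2-SVP, and both levels use them; the four reaction energies are electronic energies, computed for the gas phase; lower means more negative or less positive, and a lower member is named only where the two differ by more than 1.0 kcal/mol.

Taken at B3LYP/def2-SVP, the reaction energy is -64.9 kcal/mol in the cyanomethyl member's case and -59.2 kcal/mol in the methoxy member's, so that the cyanomethyl member lies 5.7 kcal/mol lower.

For the reaction energy at B3LYP-D3(BJ)/def2-SVP the calculation returns -72.7 kcal/mol for the cyanomethyl member and -67.2 kcal/mol for the methoxy member: a difference of 5.5 kcal/mol, and the cyanomethyl member lies lower.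

Run the methoxy member's reaction forwards and the cyanomethyl member's backwards, on paper: the energy of that exchange is the methoxy member's reaction energy less the cyanomethyl member's.

On going from B3LYP/def2-SVP to B3LYP-D3(BJ)/def2-SVP the reaction energy of the cyanomethyl member shifts by -7.8 kcal/mol, the one of the methoxy member by -8.0 kcal/mol: the difference goes from +5.7 kcal/mol to +5.5 kcal/mol, a change of 0.2 kcal/mol.

Within the class (149 counted pairs from 176 reactions), signs aside, the median is 7.4 kcal/mol for a reaction energy's shift and 0.7 kcal/mol for a difference's change, and 1.1 kcal/mol bounds the change in eight pairs out of ten; ranking is possible at B3LYP/def2-SVP for 91 pairs: at B3LYP-D3(BJ)/def2-SVP the ranking comes out the same in 84, opposite in 2, too close to call in 5; that count includes this pair.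

For one more pair from the class, take the difference as it stands at B3LYP/def2-SVP and use that value at B3LYP-D3(BJ)/def2-SVP: eight pairs out of ten stay within 1.1 kcal/mol; the ranking is kept in 84 of 91 ranked pairs; the 0.7 kcal/mol of a difference compares with 7.4 kcal/mol for a reaction energy on its own: at least double; whether either level is right in itself, these counts do not say.

Held against that rule, this pair's difference changes by 0.2 kcal/mol, within the rule's 1.1 kcal/mol; and the cyanomethyl member keeps the lower reaction energy from B3LYP/def2-SVP to B3LYP-D3(BJ)/def2-SVP.

How often such an estimate holds was counted on some computed cases of the class; for further cases it may hold less often.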